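`N#C[C@H:2]([CH2:9]C(F)(F)F)[O:3][CH:7]=[O:1]>>N#C/[CH:2]=[CH:9]/C(F)(F)F.[O:3]=[CH:7][OH:1]`

`C[CH2:9][C@@H:2](C#N)[O:3][CH:7]=[O:1]>>C/[CH:9]=[CH:2]/C#N.[O:3]=[CH:7][OH:1]`

The pair shown is made of two reactions of a single class: each time, from left to right as drawn, an ester pyrolysis (syn elimination of an acid from a carboxylic or carbonic ester).

In both reactions one molecule stands on the left-hand side and two stand on the right-hand side. The left-hand molecule is an ester of formic acid, in which O3 joins the formyl carbon C7 to C2; C2 bears a cyano group and is bonded to C9, which carries H9. The right-hand side holds an alkene, with the cyano group still on C2, and formic acid, built from O3, C7, O1 and H9. The bond changes are the same in the trifluoromethyl member and the methyl member. H9-O1 forms, while H9-C9 and C2-O3 break. C9-C2 rises to a double bond, O3-C7 rises to a double bond, and C7-O1 drops to a single bond. The one group changed is the group on C9: the trifluoromethyl member has a trifluoromethyl group there, the methyl member a methyl group. On the left-hand side this group stands on C9, an atom whose bonds change, next to C2, another such atom. On the right-hand side it stands on the same carbon, now an alkene carbon doubly bonded to C2.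

The four reaction energies are electronic energies, computed for the gas phase; the same structures, those optimised at B3LYP-D3(BJ)/def2-SVP, are used at both levels; either member's reaction energy is a difference between the separate, relaxed molecules of the two sides: right-hand side less left-hand side; two reaction energies within 1.0 kcal/mol of each other are too close to call; otherwise the more negative one is named as the lower.

For the reaction energy at M06-2X/def2-TZVP the calculation returns 14.7 kcal/mol for the trifluoromethyl member and 10.9 kcal/mol for the methyl member: a difference of 3.8 kcal/mol, and the methyl member lies lower.

The trifluoromethyl member's reaction energy at ωB97M-V/def2-TZVP amounts to 14.8 kcal/mol, the methyl member's to 11.0 kcal/mol: a difference of 3.8 kcal/mol, and the methyl member lies lower.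

On paper, the methyl member's reaction forwards and the trifluoromethyl member's backwards add up to an exchange, whose energy is the methyl member's reaction energy less the trifluoromethyl member's.

On going from M06-2X/def2-TZVP to ωB97M-V/def2-TZVP the reaction energy of the trifluoromethyl member shifts by +0.1 kcal/mol, the one of the methyl member by +0.1 kcal/mol: the difference stays at -3.8 kcal/mol, the same to the tenth.

For 202 counted pairs from 216 reactions of the class, this change of level shifts a reaction energy by 0.3 kcal/mol and the difference within a pair by 0.3 kcal/mol, median sizes; in eight pairs out of ten the difference changes by at most 0.8 kcal/mol; of 122 pairs with a lower member at M06-2X/def2-TZVP, that member is still the lower at ωB97M-V/def2-TZVP in 110, the other one in none, and the call is too close in 12; this pair is one of the pairs counted for the class.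

On a further pair from this class, take the difference as it stands at M06-2X/def2-TZVP and use that value at ωB97M-V/def2-TZVP: eight pairs out of ten stay within 0.8 kcal/mol; the lower member stays the lower in 110 of 122 pairs that can be ranked; for a single reaction energy the median shift, 0.3 kcal/mol, is not above the 0.3 kcal/mol by which a difference changes; what is measured is the change of level, not the error of either level.

The rule holds exactly here: the difference is the same to the tenth at both settings; the methyl member stays the lower member, at M06-2X/def2-TZVP and at ωB97M-V/def2-TZVP.

How often such an estimate holds was counted on some computed cases of the class; for further cases it may hold less often.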